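Take the reaction as drawn and look at what sits on the reacting atoms: `CC(=O)/[CH:9]=[N+:8](\C)[CH2-:4].CO[C:5](C)=[CH2:7]>>CO[C@@:5]1(C)[C@@H:9](C(C)=O)[N:8](C)[CH2:4][CH2:7]1`. In the left-hand molecule N8 carries a methyl group and a formal positive charge. On one side of it stands C4, a bare methylene end with the formal negative charge. On the other side stands C9, which bears an acetyl group and one hydrogen. In the alkene, C5 carries a methoxy group and a methyl group, while C7 is a bare methylene end. What has to happen? C9-C5 forms and C4-C7 forms. The product, `CO[C@]1(C)CCN(C)[C@@H]1C(C)=O`, holds a five-membered ring with one nitrogen in it. The step drawn here, read from left to right, is a 1,3-dipolar cycloaddition of an azomethine ylide to an alkene. The saddle point we follow has the exo shape, with the acetyl carbonyl group s-cis to the C9-N8 double bond. Endo and exo go by the alkene's methyl group here, and not by its ether group.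

What might you foresee from this drawing alone? The forecaster reasoned that the acetyl group would make C9 the electrophilic end and leave C4 as the nucleophilic end, which is probably the wrong way round, since the acetyl group stabilises negative charge at C9, as in an enolate. It reasoned that the methoxy group would push density onto C7 and leave C5 to accept a nucleophile. To the forecaster, given its picture of the ylide, the bonds on the drawing made a mismatched pairing. On that view the frontier orbitals should help less than they could, and the barrier should pay for that. The forecaster reasoned that a charge-separated ylide should be a high-energy species even with a carbonyl in conjugation. It argued that two pi bonds would be traded for two sigma bonds in a five-membered ring. It expected the product to lie below the reactants, with the new quaternary carbon taking some of that gain back.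

Now, how high is the saddle point? Note the convention: what follows is electronic energy at ωB97M-V/def2-TZVP on geometries from B3LYP-D3(BJ)/def2-SVP in the gas phase, with each barrier counted from the separated molecules, wherever nothing else is named. The calculation gives a barrier of 10.6 kcal/mol above the separated molecules, in electronic energy at ωB97M-V/def2-TZVP//B3LYP-D3(BJ)/def2-SVP in the gas phase. On the height of the climb: the blind forecast of 15.0 kcal/mol for the barrier in electronic energy above the separated molecules at ωB97M-V/def2-TZVP//B3LYP-D3(BJ)/def2-SVP in the gas phase lies 4.4 kcal/mol over the calculated value.

But where do you start counting? A second count gives a barrier of 13.9 kcal/mol above the complex of the two partners, in electronic energy at ωB97M-V/def2-TZVP//B3LYP-D3(BJ)/def2-SVP in the gas phase.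

Next, keep the structures and change the method. One set of structures, the saddle point and the minima on both sides as optimised at B3LYP-D3(BJ)/def2-SVP, gives a barrier in electronic energy above the separated molecules in the gas phase of 4.8 kcal/mol at B3LYP-D3(BJ)/def2-SVP, 9.2 kcal/mol at M06-2X/6-311+G(d,p), 7.3 kcal/mol at PBE0-D3(BJ)/def2-TZVP, 6.8 kcal/mol at ωB97X-D/def2-SVP and 10.6 kcal/mol at ωB97M-V/def2-TZVP. Take each shift in turn. Going from B3LYP-D3(BJ)/def2-SVP to M06-2X/6-311+G(d,p)//B3LYP-D3(BJ)/def2-SVP, in electronic energy in the gas phase, raises the barrier, counted from the separated molecules, by 4.4 kcal/mol. Going from B3LYP-D3(BJ)/def2-SVP to PBE0-D3(BJ)/def2-TZVP//B3LYP-D3(BJ)/def2-SVP, in electronic energy in the gas phase, raises the barrier, counted from the separated molecules, by 2.5 kcal/mol. Going from B3LYP-D3(BJ)/def2-SVP to ωB97X-D/def2-SVP//B3LYP-D3(BJ)/def2-SVP, in electronic energy in the gas phase, raises the barrier, counted from the separated molecules, by 2.0 kcal/mol.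

Where does the step lead? The path gives a reaction energy of -41.2 kcal/mol between the minima at the two ends of the path, in electronic energy at ωB97M-V/def2-TZVP//B3LYP-D3(BJ)/def2-SVP in the gas phase. The same path shows a reaction energy of -31.2 kcal/mol between the minima at the two ends of the path, in electronic energy at B3LYP-D3(BJ)/def2-SVP in the gas phase. The molecules give a reaction energy of -54.2 kcal/mol between the separate, relaxed molecules of the two sides, in electronic energy at ωB97M-V/def2-TZVP//B3LYP-D3(BJ)/def2-SVP in the gas phase. The blind forecast of -42.0 kcal/mol for the reaction energy in electronic energy between the separate, relaxed molecules of the two sides at ωB97M-V/def2-TZVP//B3LYP-D3(BJ)/def2-SVP in the gas phase lies 12.2 kcal/mol over the calculated value.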